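Student: I keep seeing different numbers quoted for one saddle point, so what is the barrier of this hydrogen shift?

Tutor: Start with the structures, because the bonds come before any number. In `CC(C)C[C:5](/[CH:4]=[N:2]/C)=[C:7](\C)[CH3:3]>>CC(C)C/[C:5](=[CH:4]/[NH:2]C)[C:7](C)=[CH2:3]`, H3-N2 forms and H3-C3 breaks. The step drawn here, read from left to right, is a [1,5] sigmatropic shift of hydrogen from a methyl group, cis to the imine carbon and facing the lone pair of nitrogen, to the nitrogen of a 1-azadiene, giving a dienamine. H3 starts on the methyl carbon C3 and ends on N2, and the chain C3, C7, C5, C4, N2 links those two sites. The drawing shows further changes along that chain: C3-C7 rises to a double bond, C5-C4 rises to a double bond, C7-C5 drops to a single bond and C4-N2 drops to a single bond.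

So we have three questions. How high is the saddle point above the reactant? How far does that number move from one kind of energy to the next, and from one level of theory to another? And where does the step end?

We need a convention before the first number: read every energy as electronic energy at ωB97M-V/def2-TZVP on geometries from B3LYP-D3(BJ)/def2-SVP in the gas phase unless the sentence names something else, and every barrier as measured from the reactant at its lowest located minimum. On that footing, the step has a barrier of 31.6 kcal/mol in electronic energy above the reactant at its lowest located minimum at ωB97M-V/def2-TZVP//B3LYP-D3(BJ)/def2-SVP in the gas phase.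

Now let us walk through the kinds of energy. Zero-point energy is the vibrational energy that a structure retains even in its lowest vibrational state. With that term included, the calculation places the step at a barrier of 28.4 kcal/mol in electronic energy with zero-point energy above the reactant at its lowest located minimum at ωB97M-V/def2-TZVP//B3LYP-D3(BJ)/def2-SVP in the gas phase. Enthalpy is the next kind, and here the step has a barrier of 28.0 kcal/mol in enthalpy above the reactant at its lowest located minimum at ωB97M-V/def2-TZVP//B3LYP-D3(BJ)/def2-SVP in the gas phase. For free energy, the harmonic treatment brings a barrier of 28.3 kcal/mol in free energy (harmonic, 1 atm) above the reactant at its lowest located minimum at ωB97M-V/def2-TZVP//B3LYP-D3(BJ)/def2-SVP in the gas phase. Treating the low modes after Grimme brings a barrier of 28.7 kcal/mol in free energy (low modes after Grimme, 1 atm) above the reactant at its lowest located minimum at ωB97M-V/def2-TZVP//B3LYP-D3(BJ)/def2-SVP in the gas phase.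

The standard state is the last thing to change among the kinds of energy. The harmonic treatment then comes to a barrier of 28.3 kcal/mol in free energy (harmonic, 1 M) above the reactant at its lowest located minimum at ωB97M-V/def2-TZVP//B3LYP-D3(BJ)/def2-SVP in the gas phase. The treatment after Grimme comes to a barrier of 28.7 kcal/mol in free energy (low modes after Grimme, 1 M) above the reactant at its lowest located minimum at ωB97M-V/def2-TZVP//B3LYP-D3(BJ)/def2-SVP in the gas phase.

Next, keep the geometries as they are and change only the method used for the energy. Side by side, with the saddle point and the minima on both sides kept as optimised at B3LYP-D3(BJ)/def2-SVP, the barrier in electronic energy above the reactant at its lowest located minimum in the gas phase comes to 27.6 kcal/mol at B3LYP-D3(BJ)/def2-SVP, 29.3 kcal/mol at B3LYP-D3(BJ)/def2-TZVP, 30.5 kcal/mol at ωB97X-D/6-311+G(d,p), 30.9 kcal/mol at ωB97X-D/def2-TZVP and 31.6 kcal/mol at ωB97M-V/def2-TZVP. Taking the comparisons one at a time, with B3LYP-D3(BJ)/def2-SVP as the reference, B3LYP-D3(BJ)/def2-TZVP//B3LYP-D3(BJ)/def2-SVP gives a barrier, counted from the reactant at its lowest located minimum, that is 1.7 kcal/mol higher, in electronic energy in the gas phase. The next comparison runs the same way: with B3LYP-D3(BJ)/def2-SVP as the reference, ωB97X-D/6-311+G(d,p)//B3LYP-D3(BJ)/def2-SVP gives a barrier, counted from the reactant at its lowest located minimum, that is 2.9 kcal/mol higher, in electronic energy in the gas phase. For the remaining one, with B3LYP-D3(BJ)/def2-SVP as the reference, ωB97X-D/def2-TZVP//B3LYP-D3(BJ)/def2-SVP gives a barrier, counted from the reactant at its lowest located minimum, that is 3.3 kcal/mol higher, in electronic energy in the gas phase.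

That leaves the end of the step, the dienamine `C=C(C)/C(=C\NC)CC(C)C`.

The step has a reaction energy of 1.8 kcal/mol in electronic energy between the minima at the two ends of the path at B3LYP-D3(BJ)/def2-SVP in the gas phase.

It also has a reaction energy of 1.9 kcal/mol in electronic energy between the minima at the two ends of the path at ωB97M-V/def2-TZVP//B3LYP-D3(BJ)/def2-SVP in the gas phase.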